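`CC(C)(c1ccco1)[CH:2]=[O+:6][BH-:1](C)C`

Right, the drawing first. C2 is the carbonyl carbon: it carries one hydrogen, a double bond to O6, and a quaternary carbon. That quaternary carbon bears two methyl groups and a furan ring. The ring has five atoms, and it is attached through the carbon next to its oxygen. O6 links C2 to B1. O6 carries a formal plus charge. B1 carries a formal minus charge, and its other substituents are two methyl groups and H1. The way from H1 to C2 through the drawn bonds runs over B1 and O6.

Now the whole step as drawn. `CC(C)(c1ccco1)[CH:2]=[O+:6][BH-:1](C)C>>CC(C)(c1ccco1)[CH2:2][O:6][B:1](C)C`

The step drawn here, read from left to right, is a hydride shift from boron to carbon in the Lewis adduct of a borane and a carbonyl compound.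

I take the changes one at a time. H1-C2 forms. B1-H1 breaks. C2-O6 drops to a single bond. B1 and O6 stay joined, and on the right neither carries a formal charge. B1 ends with three substituents: O6 and two methyl groups. C2 ends with two hydrogens, O6 and the quaternary carbon. The furan ring and the methyl groups are drawn alike on both sides.

That is all the drawing can tell me. Still open: where the transition state lies, how far the bond changes have come there, how high the barrier stands, and what the reaction energy is. I need my terms for that. Unless something else is named, an energy here is an electronic energy at B3LYP-D3(BJ)/def2-SVP in the gas phase, and a barrier is counted from the minimum at the reactant end of the path. Bond orders are Wiberg bond orders in the IAO basis.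

Where on the path does the transition state lie? The transition state lies at 21% of the stretch of the path in which the bonds change. I look there at H1 and its two partners, B1 and C2. At 21% of the stretch of the path in which the bonds change the electronic energy at B3LYP-D3(BJ)/def2-SVP in the gas phase is 12.5 kcal/mol above the minimum at the reactant end of the path, with H1-C2 at 1.94 Å (bond order 0.10), B1-H1 at 1.26 Å (0.79).

How far have the bond changes come at that point? Judged by how far the bond changes have come at the transition state, 13% on average (under 40% early, over 60% late), the transition state is early; the per cent of the stretch says where it lies on the way, which is another measure.

How high is the barrier? The calculation gives a barrier of 12.5 kcal/mol in electronic energy above the minimum at the reactant end of the path at B3LYP-D3(BJ)/def2-SVP in the gas phase. Beside it stands a barrier of 11.9 kcal/mol in electronic energy above the minimum at the reactant end of the path at ωB97M-V/def2-TZVP//B3LYP-D3(BJ)/def2-SVP in the gas phase.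

I note the shape of the path and move on. Along the path the bonds change in one stage.

Now I go to H1-C2 and B1-H1 once more, toward the close of the stretch. At 99% of the stretch of the path in which the bonds change the electronic energy at B3LYP-D3(BJ)/def2-SVP in the gas phase is 21.3 kcal/mol below the minimum at the reactant end of the path, with H1-C2 at 1.12 Å (bond order 0.88), B1-H1 at 1.96 Å (0.04).

The point at 99% of that stretch is not the path's end: its energy stands 24.1 kcal/mol above the minimum at the product end of the path. The step has a -45.4 kcal/mol reaction energy in electronic energy between the minima at the two ends of the path at B3LYP-D3(BJ)/def2-SVP in the gas phase.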